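Let us start with what has to change at the board: `C[CH:1]=[C:2]=O.Fc1ccc([CH:6]=[O:9])cc1>>C[C@@H:1]1[C:2](=O)[O:9][C@H:6]1c1ccc(F)cc1`. Two new bonds are needed. C1-C6 forms, joining the methyl-bearing carbon of `C[CH:1]=[C:2]=O` to the aldehyde carbon of `[O:9]=[CH:6]c1ccc(F)cc1`. C2-O9 forms, joining the carbonyl carbon of that same molecule to the aldehyde oxygen. C1 and C2 stay bonded, but C1-C2 drops to a single bond. C6 and O9 also stay bonded, and C6-O9 drops to a single bond. Each molecule brings two reacting atoms: C1 and C2 from one, C6 and O9 from the other.

In the product `C[C@@H:1]1[C:2](=O)[O:9][C@H:6]1c1ccc(F)cc1`, the atoms C1, C2, O9 and C6 make a four-membered ring, with the methyl group on C1 and the fluorophenyl group on C6. C2 keeps its outer oxygen.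

Between the two sides lies a saddle point. We take it and the minima on both sides as optimised at B3LYP-D3(BJ)/def2-SVP, and every other level here is a single point on those geometries. So we have questions to put up. How high is the barrier at the level of the geometries? What does each of the other levels give for it? How far does each of those numbers lie from the one we began with?

We settle the convention for our energies now. The level is B3LYP-D3(BJ)/def2-SVP in the gas phase and the energies are given in electronic energy, unless something else is named; a barrier is counted from the separated molecules.

For the saddle point of this step, the calculation gives a barrier in electronic energy above the separated molecules at B3LYP-D3(BJ)/def2-SVP in the gas phase that comes to 15.4 kcal/mol. We keep the geometries and go through the other levels in turn, taking their names one by one. Our next entry is a barrier in electronic energy above the separated molecules at B3LYP/6-31G(d)//B3LYP-D3(BJ)/def2-SVP in the gas phase that comes to 19.4 kcal/mol. Under it we write a barrier in electronic energy above the separated molecules at B3LYP-D3(BJ)/6-31G(d)//B3LYP-D3(BJ)/def2-SVP in the gas phase that comes to 15.0 kcal/mol. The final entry is a barrier in electronic energy above the separated molecules at ωB97X-D/6-311+G(d,p)//B3LYP-D3(BJ)/def2-SVP in the gas phase that comes to 22.6 kcal/mol.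

Now we look at the other end of the step, the four-membered ring product against the two starting molecules. What does each level give there? We begin this column with a reaction energy in electronic energy between the separate, relaxed molecules of the two sides at B3LYP-D3(BJ)/def2-SVP in the gas phase that comes to -28.9 kcal/mol. Under it goes a reaction energy in electronic energy between the separate, relaxed molecules of the two sides at B3LYP/6-31G(d)//B3LYP-D3(BJ)/def2-SVP in the gas phase that comes to -24.6 kcal/mol. Then comes a reaction energy in electronic energy between the separate, relaxed molecules of the two sides at B3LYP-D3(BJ)/6-31G(d)//B3LYP-D3(BJ)/def2-SVP in the gas phase that comes to -29.8 kcal/mol. The column closes with a reaction energy in electronic energy between the separate, relaxed molecules of the two sides at ωB97X-D/6-311+G(d,p)//B3LYP-D3(BJ)/def2-SVP in the gas phase that comes to -30.5 kcal/mol.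

Back to the barrier, and to our last question. We set each entry against the level of the geometries, in the order we used before. In electronic energy in the gas phase, the change from B3LYP-D3(BJ)/def2-SVP to B3LYP/6-31G(d)//B3LYP-D3(BJ)/def2-SVP raises the barrier, counted from the separated molecules, by 4.0 kcal/mol. Next on the board, in electronic energy in the gas phase, the change from B3LYP-D3(BJ)/def2-SVP to B3LYP-D3(BJ)/6-31G(d)//B3LYP-D3(BJ)/def2-SVP moves the barrier, counted from the separated molecules, by 0.5 kcal/mol, which counts as about the same. And for the final entry, in electronic energy in the gas phase, the change from B3LYP-D3(BJ)/def2-SVP to ωB97X-D/6-311+G(d,p)//B3LYP-D3(BJ)/def2-SVP raises the barrier, counted from the separated molecules, by 7.2 kcal/mol.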